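`O=C(c1c[c:3]([O:8][CH2:11][CH:7]=[CH2:9])[cH:10][cH:5][cH:2]1)C(F)(F)F`

What exactly do we mean by "the barrier" of this step?

Let us begin with the drawing. On the benzene ring, C3 carries the oxygen O8, and O8 carries an allyl chain: the methylene carbon C11, then C7, then the terminal carbon C9. C10 is a ring carbon bonded to C3, and it bears a hydrogen. The trifluoroacetyl group stands on the ring carbon para to C10.

Here is the step as drawn: `O=C(c1c[c:3]([O:8][CH2:11][CH:7]=[CH2:9])[cH:10][cH:5][cH:2]1)C(F)(F)F>>O=C(C1=C[C:3](=[O:8])[C@@H:10]([CH2:9][CH:7]=[CH2:11])[CH:5]=[CH:2]1)C(F)(F)F`.

Compare the two sides. C10-C9 is a new bond and O8-C11 is lost. C3-O8 rises to a double bond. In the chain, C7-C9 drops to a single bond and C11-C7 rises to a double bond. C10 now carries both its hydrogen and the allyl chain, and the ring has become a ketone.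

The step drawn here, read from left to right, is a Claisen-type [3,3]-sigmatropic rearrangement of an allyl vinyl or allyl aryl ether, sulfide or amine.

At the transition state, six of the eight labelled atoms form a ring, in the shape of a boat. How high does that saddle point lie above the reactant? And how does the number read in each kind of energy?

As a starting convention, here the level is ωB97M-V/def2-TZVP//B3LYP-D3(BJ)/def2-SVP in the gas phase, energies are told in electronic energy and a barrier is measured from the reactant at its lowest located minimum, save where something else is named. On that footing the step has a barrier of 45.8 kcal/mol in electronic energy above the reactant at its lowest located minimum at ωB97M-V/def2-TZVP//B3LYP-D3(BJ)/def2-SVP in the gas phase.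

Now we go along the kinds of energy for the very same saddle point. Next in line comes a barrier of 44.0 kcal/mol in electronic energy with zero-point energy above the reactant at its lowest located minimum at ωB97M-V/def2-TZVP//B3LYP-D3(BJ)/def2-SVP in the gas phase. Then we reach a barrier of 43.8 kcal/mol in enthalpy above the reactant at its lowest located minimum at ωB97M-V/def2-TZVP//B3LYP-D3(BJ)/def2-SVP in the gas phase. The step then shows a barrier of 44.6 kcal/mol in free energy (harmonic, 1 atm) above the reactant at its lowest located minimum at ωB97M-V/def2-TZVP//B3LYP-D3(BJ)/def2-SVP in the gas phase.

The treatment of low modes after Grimme gives each vibration an entropy between that of a harmonic oscillator and that of a free rotor, closer to the rotor the softer the vibration, while zero-point energy and enthalpy stay harmonic. With that treatment the step has a barrier of 44.4 kcal/mol in free energy (low modes after Grimme, 1 atm) above the reactant at its lowest located minimum at ωB97M-V/def2-TZVP//B3LYP-D3(BJ)/def2-SVP in the gas phase.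

The last setting is the standard state. The harmonic treatment gives a barrier of 44.6 kcal/mol in free energy (harmonic, 1 M) above the reactant at its lowest located minimum at ωB97M-V/def2-TZVP//B3LYP-D3(BJ)/def2-SVP in the gas phase. The treatment after Grimme gives a barrier of 44.4 kcal/mol in free energy (low modes after Grimme, 1 M) above the reactant at its lowest located minimum at ωB97M-V/def2-TZVP//B3LYP-D3(BJ)/def2-SVP in the gas phase.

Where does the step lead? The path has a reaction energy of 14.8 kcal/mol in electronic energy between the minima at the two ends of the path at B3LYP-D3(BJ)/def2-SVP in the gas phase. It also has a reaction energy of 13.1 kcal/mol in electronic energy between the minima at the two ends of the path at ωB97M-V/def2-TZVP//B3LYP-D3(BJ)/def2-SVP in the gas phase.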